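`Fc1ccccc1[C:7]#[N+:5][S-:2].[CH:1]#[CH:6]`

Note to self, read straight off the drawing: a fluorinated benzene ring sits on C7, one hydrogen each on C1 and C6, and a formal negative charge on S2, in `Fc1ccccc1[C:7]#[N+:5][S-:2].[CH:1]#[CH:6]>>Fc1ccccc1-[c:7]1[n:5][s:2][cH:6][cH:1]1`. The step drawn here, read from left to right, is a 1,3-dipolar cycloaddition of a nitrile sulfide to an alkyne. Take the dipole `Fc1ccccc1[C:7]#[N+:5][S-:2]` along its chain. The benzene ring has its fluorine on the ring carbon directly next to the carbon bonded to C7, which places the fluorine three bonds away from C7. C7 itself has that ring on one side and a triple bond to N5 on the other. N5 carries the formal positive charge and links C7 to S2. S2 is the terminal atom of the chain, bonded to N5 alone. The chain C7, N5, S2 has two ends for the alkyne to meet: C7 and S2. The partner `[CH:1]#[CH:6]` is two carbons, C1 and C6, joined by a triple bond, with one hydrogen on each and no other substituent. Swapping C1 and C6 gives the same drawing of the product, so this reaction has one product to draw. Two bonds form in this step. C7-C1 is a new bond, joining the carbon end of the chain to one alkyne carbon. S2-C6 is a new bond, joining the sulfur end to the other alkyne carbon. C7-N5 and C1-C6, both drawn triple on the left, are bonds of the new ring on the right. No bond breaks as drawn. The product `Fc1ccccc1-[c:7]1[cH:1][cH:6][s:2][n:5]1` has a new five-membered ring with sulfur and nitrogen side by side, and both formal charges are gone; C7 now bears the fluorinated benzene ring as a ring substituent, C1 and C6 a hydrogen each, and S2 two ring bonds. Counted from the separated molecules; in this class two molecules meet at the saddle point; all at B3LYP-D3(BJ)/def2-SVP, geometries and harmonic frequencies too, as ideal gases at 298.15 K and 1 atm each. From electronic to Gibbs free energy a barrier adds three changes: zero-point energy, thermal enthalpy, and entropy times minus the temperature. This reaction's barrier: 6.7 kcal/mol in electronic energy, 17.1 kcal/mol in free energy; the correction is +10.4 kcal/mol. Two molecules become one unit at the saddle point, so free motion turns into vibration: the entropy term alone comes to +10.5 kcal/mol. 337 reactions of the class are counted: their median correction is +12.0 kcal/mol, and four of five run from +10.6 kcal/mol to +13.8 kcal/mol; here it lies under that range. For a further reaction of the class: its electronic barrier plus 12.0 kcal/mol, margin 1.8 kcal/mol: enough in at least four of five counted reactions. Here: 6.7 kcal/mol plus 12.0 kcal/mol makes 18.7 kcal/mol, against 17.1 kcal/mol computed: 1.6 kcal/mol apart, inside the margin; the margin is the longer of that range's two sides from the median, so a reaction beyond the end nearer the median can still lie inside it.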